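A: Start with the drawing, `C/[C:5]([C:9](=[O:2])[OH:7])=[C:1](/C)N`. C1 carries an amino group and a methyl group and is double-bonded to C5. C5 carries a methyl group and the carboxyl carbon C9. On C9 sit the carbonyl oxygen O2 and the hydroxyl oxygen O7.

B: And the product?

A: It is `C[C:5](=[C:9]=[O:2])[C@:1](C)(N)[OH:7]`. The hydroxyl group has moved. C9-O7 breaks and C1-O7 forms. C1 ends with four single bonds, to the amino group, the methyl group, the hydroxyl group and C5.

B: Then C5-C1 drops to a single bond, and C9-C5 rises to a double bond. Which atoms make up the ring at the transition state?

A: C1, C5, C9 and O7, a ring of four atoms.

B: What would one expect from the structures alone?

A: A forecaster who saw only the structures expected a tall barrier. It reasoned that a shift through a four-membered ring should be awkward. It also expected that trading the conjugated amino acid for a ketene and a carbinolamine carbon would cost energy.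

B: And the sequence of the two bonds to oxygen?

A: The forecaster reasoned that the amino group could take up positive character developing at C1. The hydroxyl oxygen would then leave C9 with negative character, and it should reach C1 only once the ketene part was all but complete. So the forecaster expected cleavage to come ahead of bond formation. It expected a late transition state and a path in two stages under a single saddle point.

B: Then we walk the path. Conventions, please.

A: For the energies, unless something else is named, an energy here is an electronic energy at B3LYP-D3(BJ)/def2-SVP in the gas phase, and a barrier is counted from the minimum at the reactant end of the path. For the bonds, charges are IAO charges and bond orders are Wiberg bond orders in the IAO basis.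

B: Where do O7 and its two carbon partners stand at the reactant end of the stretch?

A: The calculation gives a clear starting picture: at 1% of the stretch of the path in which the bonds change the electronic energy at B3LYP-D3(BJ)/def2-SVP in the gas phase is 32.7 kcal/mol above the minimum at the reactant end of the path, with C1-O7 at 2.40 Å (bond order 0.03), C9-O7 at 1.40 Å (0.96).

B: Next I want to know where the top is.

A: According to the calculation, the transition state comes at 57% of the stretch of the path in which the bonds change. On its position, the blind forecast that the transition state would be late does not hold: judged by how far the bond changes have come, the transition state is central.

B: How high is it?

A: The calculation gives a barrier of 51.8 kcal/mol in electronic energy above the minimum at the reactant end of the path at B3LYP-D3(BJ)/def2-SVP in the gas phase. On the same geometry it gives a barrier of 51.4 kcal/mol in electronic energy above the minimum at the reactant end of the path at ωB97M-V/def2-TZVP//B3LYP-D3(BJ)/def2-SVP in the gas phase.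

B: And against the expectation?

A: On the height, the blind forecast of 60.0 kcal/mol for the barrier in electronic energy above the minimum at the reactant end of the path at B3LYP-D3(BJ)/def2-SVP in the gas phase came out 8.2 kcal/mol too high.

B: Now look past the top, again at O7 between C9 and C1.

A: There, at 74% of the stretch of the path in which the bonds change the electronic energy at B3LYP-D3(BJ)/def2-SVP in the gas phase is 46.9 kcal/mol above the minimum at the reactant end of the path, with C1-O7 at 1.64 Å (bond order 0.69), C9-O7 at 1.88 Å (0.32).

B: Where along the stretch does each bond reach its midpoint of change?

A: By the calculation, C1-O7 is half changed at 59% of the stretch of the path in which the bonds change, and C9-O7 is half changed at 59% of that stretch.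

B: So what about the sequence?

A: On the sequence, the blind forecast that C9-O7 would change before C1-O7 along the path does not hold: along the path C1-O7 and C9-O7 change together.

B: And the number of stages?

A: On the shape of the path, the forecast that the path would run in two stages does not hold: the path runs in one stage.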